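Notes to self on this one step: `c1cc(ccc1)CC[C@@H]1[C:3](=[CH2:7])C(O[C@H]1CCc1ccccc1)=O.C[CH:2]C>>c1ccc(CC[C@H]2[C@@H](OC([C:3]2[CH2:7][CH:2](C)C)=O)CCc2ccccc2)cc1`. C7-C2 forms, and no drawn bond breaks. C7-C3 becomes a single bond. The drawing shows an addition of a carbon radical to the methylene end of an alkene that bears a carbonyl group. Now the neighbours. On the radical side, C2 is the carbon of the isopropyl radical that bears the unpaired electron, and it carries two methyl groups. On the alkene side, C7 is a bare methylene carbon. C3 is bonded to the carbonyl carbon of the ester group and to a ring carbon bearing a phenylethyl chain. The substrate's ring has five atoms, one of them an oxygen, and a phenylethyl chain stands on each of two neighbouring ring carbons. In the product, C3 carries the unpaired electron, right beside the carbonyl group. Open questions: how long is the forming bond at the saddle point, and how much has C7-C3 stretched there? The computed geometry has C7-C2 of length 2.37 Å in the transition structure, next to C7-C3 measuring 1.34 Å at the transition state. For C7-C3, the two neighbouring pictures are C7-C3 measuring 1.32 Å at the start of the path and C7-C3 measuring 1.48 Å at the path's end. The new bond itself comes out with a C7-C2 separation of 1.55 Å at the product end of the path. Next, how high is the climb, and where does the step finish? The source of both energies and geometries is a neural network potential, OrbMol v2. One note for reading the energies: barriers count from the complex of both partners, as gas-phase electronic energy. For this addition the computation returns a 2.5 kcal/mol barrier. The step comes with a -30.8 kcal/mol reaction energy, from one end of the path to the other. The start is one located arrangement of the partners, in one conformer, which need not be the lowest. The potential was fitted to ωB97M-V in def2-TZVPD.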